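Notes to self on the formate shift, starting at the reactant end with every bond as drawn. The reactant is `O=C[C:1](C[O:4][CH:3]=O)=[O:2]`. C1 is a ketone carbon, double-bonded to O2. On one side it carries an aldehyde group, on the other a methylene group, and that methylene is attached to O4. O4 is the ester oxygen of a formate, so it is also bonded to the formyl carbon C3.

The product is `O=C[C:1]1([O:2][CH:3]=O)C[O:4]1`. Here O4 sits in a three-membered ring made of C1, the methylene carbon and O4 itself. The formyl group has changed its oxygen and now hangs on O2.

Reading the two drawings against each other gives the bookkeeping. C1-O4 forms. C3-O2 forms. C3-O4 breaks. C1-O2 drops to a single bond. The reacting atoms C1, O2, C3 and O4 make up a ring of four atoms at the transition state.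

Questions to carry along the path. How many stages does it have? Where does the transition state lie? Which of the two bonds at C3 has come further there? How high is the top?

Conventions, so I do not mix them up when I come back to this: bond orders are Wiberg bond orders in the IAO basis and charges are IAO charges. Also, energies are given in electronic energy at B3LYP-D3(BJ)/def2-SVP in the gas phase, unless something else is named, and a barrier is counted from the minimum at the reactant end of the path.

On the number of stages, the path runs in one stage.

Now walk it. The thing to look at near the start of the bond-changing stretch is how close O4 stands to C1, how close O2 stands to C3, and what the ester bond at C3 looks like. In the calculation, 1% into the stretch of the path in which the bonds change, the electronic energy at B3LYP-D3(BJ)/def2-SVP in the gas phase stands at 20.5 kcal/mol above the minimum at the reactant end of the path; C1-O4 is 2.14 Å long (bond order 0.06), C3-O2 is 2.26 Å long (0.06), C3-O4 is 1.40 Å long (0.97).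

Next thing to look at is the top of the path, with the same three contacts of the four-atom ring. As for its place, the transition state comes at 49% of the stretch of the path in which the bonds change. At that spot the computed structure looks like this: 49% into the stretch of the path in which the bonds change, the electronic energy at B3LYP-D3(BJ)/def2-SVP in the gas phase stands at 61.1 kcal/mol above the minimum at the reactant end of the path; C1-O4 is 1.77 Å long (bond order 0.48), C3-O2 is 1.76 Å long (0.46), C3-O4 is 1.86 Å long (0.41).

How does that position count in terms of bond progress? The computed answer is that judged by how far the bond changes have come, the transition state is central.

Then the two bonds at C3, one to each oxygen. Which has come further at the top? Going by the bond orders, at the transition state, C3-O4 is further along than C3-O2.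

It is also worth noting where each changing bond passes its own midpoint. For the ester bond, C3-O4 is half changed at 40% of the stretch of the path in which the bonds change. For the ring-closing bond, C1-O4 is half changed at 50% of that stretch. For the new formate bond, C3-O2 is half changed at 53% of that stretch.

Last, the height of the climb. The path's own top amounts to a barrier of 61.1 kcal/mol in electronic energy above the minimum at the reactant end of the path at B3LYP-D3(BJ)/def2-SVP in the gas phase. A single-point energy on the same geometries yields a barrier of 59.5 kcal/mol in electronic energy above the minimum at the reactant end of the path at ωB97M-V/def2-TZVP//B3LYP-D3(BJ)/def2-SVP in the gas phase.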